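The bonds to be made and broken, by atom label, stand in this drawing: `C[S@@:4]([CH2:9][CH3:6])=[N:2]S(=O)(=O)c1ccc(Br)cc1>>[CH2:6]=[CH2:9].C[S:4][NH:2]S(=O)(=O)c1ccc(Br)cc1`. The step drawn here, read from left to right, is a syn elimination of a sulfilimine over five centres, the nitrogen taking the beta hydrogen, giving an alkene and a sulfenamide. H6-N2 forms, while H6-C6 and C9-S4 break, and C6-C9 rises to a double bond. In the reactant S4 is drawn as a stereocentre with three neighbours: a methyl group, an ethyl group and N2. In that ethyl group C9 is the methylene carbon joined to S4, and C6 is the methyl end, which carries H6 among its three hydrogens. The sulfur-nitrogen bond is drawn double in the reactant and single in the sulfenamide. N2 starts with two neighbours, S4 and a sulfonyl group, and the sulfur of that group carries a benzene ring with a bromine atom at the para position. No atom in the drawing carries a formal charge. One product is ethene, built from C6 and C9, with two hydrogens on each carbon. The other product is the sulfenamide. There S4 has two neighbours, the methyl group and N2, and the drawing gives it no stereocentre mark. N2 has three neighbours in this product: S4, the former H6 and the sulfonyl group. All barriers rest on electronic energies from B3LYP-D3(BJ)/def2-SVP; every structure stays as optimised in the gas phase; a solvent model changes the energy alone; each barrier stands above the reactant at its lowest located minimum. The barrier of this step is 23.1 kcal/mol in the gas phase, 28.1 kcal/mol in a conductor-like polarizable continuum model of acetonitrile, and the shift is +5.0 kcal/mol. Taking the 75 counted steps of the class together, a median shift of +3.2 kcal/mol is found, and a span of +1.2 kcal/mol to +4.6 kcal/mol for eight of ten; this step belongs to those counted and lies above that span. When a further step of the class is taken up, the barrier in the gas phase plus 3.2 kcal/mol serves as the estimate of the one in the conductor-like model of acetonitrile, in most cases within 2.0 kcal/mol, the farthest that the span runs from its median; the margin speaks of the shift alone and leaves open whether the continuum model is right; more than half of the median shift is margin here (2.0 kcal/mol of 3.2 kcal/mol): the direction carries to a further step, the size much less so. For the step at hand, 23.1 kcal/mol plus 3.2 kcal/mol gives 26.3 kcal/mol, while the conductor-like model of acetonitrile gives 28.1 kcal/mol; the gap, 1.8 kcal/mol, lies inside the margin; with nothing added the gap would be 5.0 kcal/mol; a step past the span's end nearer the median may still be inside the margin, which goes by the longer side.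

How often such an estimate holds was counted on some computed cases of the class; for further cases it may hold less often.

This step's gas-phase barrier is better taken from ωB97M-V/def2-TZVP, which on the same geometries gives 35.5 kcal/mol.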